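Which bonds change when this diazo compound meets this alkyne, and what barrier does the step have?

Look at what sits on the reacting atoms in the drawing: `C=C[C:6](C(=O)OC)=[N+:1]=[N-:5].CS[C:9]#[C:2]C>>C=C[C@@:6]1(C(=O)OC)[N:1]=[N:5][C:9](SC)=[C:2]1C`. As drawn, from left to right, this step is a 1,3-dipolar cycloaddition of a diazo compound to an alkyne. In the diazo compound, C6 bears a vinyl group and a methyl ester group and is double-bonded to N1, which has the formal positive charge; N5, at the end of the chain, has the formal negative charge. In the alkyne, C9 bears a methylthio group, with its sulfur directly on C9, and C2 bears a methyl group. Two bonds form, C6-C2 and N5-C9. C6-N1 drops to a single bond, and C2-C9, a triple bond in the alkyne, becomes a double bond. The product is a ring of five atoms, C6, N1, N5, C9 and C2 in that order, and C6 is now a ring carbon with the vinyl and ester groups both on it, drawn with a defined configuration.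

Every barrier is taken from the separated molecules; the structures are the gas-phase ones throughout, and a solvent model is laid on them in single-point calculations; the level is B3LYP-D3(BJ)/def2-SVP throughout, and the kind of energy is electronic. From a conductor-like polarizable continuum model of acetonitrile to the SMD (solvation model based on density) continuum model of acetonitrile this step's barrier goes from 16.9 kcal/mol to 16.5 kcal/mol: the change of model shifts the barrier by -0.4 kcal/mol. Looking at all 520 counted steps of this class, the same change of model shifts the barrier by -0.8 kcal/mol in the median, and by -1.3 kcal/mol to -0.2 kcal/mol in eight of ten; this step belongs to those counted and lies within that span. With a further step of the class in view, the class's rule gives that step's barrier in the SMD model of acetonitrile as the one in the conductor-like model of acetonitrile less 0.8 kcal/mol; the margin on that is 0.6 kcal/mol, the span's greatest distance from the median; the margin takes up the spread of the shift: how near a continuum model comes to a real solvent is another matter; the margin of this class is larger than half of its median shift (0.6 kcal/mol against 0.8 kcal/mol): in eight of ten counted steps the barrier shifts the same way, by -1.3 kcal/mol at one end and -0.2 kcal/mol at the other. Taking this step as the case, 16.9 kcal/mol less 0.8 kcal/mol is 16.1 kcal/mol; computed in the SMD model of acetonitrile, the barrier is 16.5 kcal/mol; the gap, 0.4 kcal/mol, lies inside the margin; the barrier in the conductor-like model of acetonitrile, left as it is, lies just as far from the value computed in the SMD model of acetonitrile, 0.4 kcal/mol.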